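In `C/[N+:9]([CH2-:2])=[CH:7]/C#N.CC(=O)O[CH:1]=[CH2:8]>>CC(=O)O[C@@H:1]1[C@@H:7](C#N)[N:9](C)[CH2:2][CH2:8]1` the bonds to be made are C7-C1 and C2-C8, and no bond has to be broken outright. As drawn, from left to right, this step is a 1,3-dipolar cycloaddition of an azomethine ylide to an alkene. The left side holds two molecules. The ylide is a neutral species with formal charges of opposite sign: the positive charge stands on N9 and the negative charge on C2, a methylene end. Its other end, C7, is a methine carbon that bears the cyano group and is joined to N9 by a double bond; a methyl group stands on N9. The alkene is vinyl acetate, whose double bond runs from C1, the carbon that bears the acetoxy group through its ester oxygen, to C8, a terminal methylene. The right side holds one molecule, a pyrrolidine. C7-C1 forms and links the carbon with the cyano group to the carbon with the acetoxy group. C2-C8 forms between the two methylene ends and closes a ring of five atoms: N9, C2, C8, C1 and C7. C1-C8 drops to a single bond. The carbon-nitrogen double bond of the ylide is a single bond in the product, the formal charges are gone, and N9 is a neutral tertiary amine nitrogen. C1 and C7 are stereocentres in the product, and the drawing fixes the configuration at both. In this class two molecules become one; each reaction energy is the difference between the separate, relaxed molecules of the two sides: what the product side has, less what the reactant side has; everything here is at B3LYP-D3(BJ)/def2-SVP in the gas phase, the geometries and harmonic frequencies too; 298.15 K, every species an ideal gas at 1 atm. This step's reaction energy: -57.1 kcal/mol in electronic energy, -38.5 kcal/mol in free energy; the correction is +18.6 kcal/mol. The entropy term alone comes to +14.7 kcal/mol: the product is one molecule where two moved and turned freely, and that motion is now vibration; beside the entropy term stands +3.9 kcal/mol of zero-point energy and thermal enthalpy. Whatever the class, over 22,021 computed steps in which two molecules become one, the largest with 28 non-hydrogen atoms, the corrections have their median at +18.1 kcal/mol; +16.1 kcal/mol to +19.7 kcal/mol holds four in five; for a step whose class is not counted, that gives: electronic reaction energy plus 18.1 kcal/mol, margin 2.0 kcal/mol. That margin comes from the classes counted, most of them cycloadditions, and does not hold for every class: many steps that join two molecules add only about 15 kcal/mol. Among 449 counted steps of this class the median correction is +18.7 kcal/mol; +17.6 kcal/mol to +19.7 kcal/mol holds four in five; this step lies inside that range. For a further step of the class: add 18.7 kcal/mol to its electronic reaction energy to obtain the one in free energy; margin 1.1 kcal/mol, that range's farthest reach from its median; such a margin covers the correction alone and says nothing of how accurate either reaction energy is. Here the rule by the count of molecules yields -39.0 kcal/mol and the calculation -38.5 kcal/mol: a gap of 0.5 kcal/mol, inside that rule's margin of 2.0 kcal/mol. With the class known, -57.1 kcal/mol plus 18.7 kcal/mol comes to -38.4 kcal/mol, which leaves 0.1 kcal/mol to the computed -38.5 kcal/mol, inside the class's margin of 1.1 kcal/mol; on this step the class's rule is the closer of the two.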